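Which bonds do you have to make and break in `C[C:8](=[CH2:3])[C:6](c1cccc(Cl)c1)=[N+:7]=[N-:5]>>C[C:8]1=[C:6](c2cccc(Cl)c2)[N:7]=[N:5][CH2:3]1`?

As drawn, from left to right, this step is a 1,5-electrocyclisation of a vinyldiazo compound to a 3H-pyrazole.

One bond is new, C3-N5, and no bond breaks outright. What else changes in the drawing? C3-C8 and C6-N7 drop to single bonds, and C8-C6 rises to a double bond.

Now take the molecules one at a time. What do you have on the left? An open chain. C3 is a methylene end, carrying two hydrogens and double-bonded to C8. C8 carries a methyl group and has a single bond to C6. C6 carries a phenyl ring with a chlorine meta to the point of attachment, and it is also the carbon of the diazo group. In that group, N7 has the formal plus charge and N5, the terminal atom, has the formal minus charge.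

And on the right? A five-membered ring with no formal charges. A single bond joins C6 to N7, and a double bond joins N7 to N5. C3, with its two hydrogens, is the saturated member of the ring and stands between N5 and C8.

The geometries come from B3LYP-D3(BJ)/def2-SVP and stay the same at both levels; a reaction energy is the difference between the reactant and the product, each at its lowest located minimum; the energies are electronic, in the gas phase.

This step's reaction energy reads -10.8 kcal/mol at B3LYP-D3(BJ)/def2-SVP and -16.5 kcal/mol at ωB97M-V/def2-TZVP, a shift of -5.7 kcal/mol.

Among the 97 steps counted for this class, the shift has its median at -6.7 kcal/mol; -7.8 kcal/mol to -5.7 kcal/mol holds eight of ten; this step, one of those counted, lies at the upper end of that span.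

On a further step of the class, take 6.7 kcal/mol off its reaction energy at B3LYP-D3(BJ)/def2-SVP to estimate the one at ωB97M-V/def2-TZVP, with a margin of 1.1 kcal/mol (how far the span above reaches from its median); it is the shift's spread that the margin measures: how near either level comes to the true value is another matter.

This step by the rule: -10.8 kcal/mol less 6.7 kcal/mol comes to -17.5 kcal/mol, against -16.5 kcal/mol at ωB97M-V/def2-TZVP, a gap of 1.0 kcal/mol, inside the margin.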